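`COC(=O)[C:4]1=[CH:9][CH:1]=[CH:2]C1.C[N:3]=[CH2:6]`

As drawn, both reactions take the same partner, `[CH2:6]=[N:3]C`, whose methyl group sits on N3, and a five-membered carbon ring holding a diene that runs over C4, C9, C1 and C2. In one member the ring is `COC(=O)[C:4]1=[CH:9][CH:1]=[CH:2]C1`, with a methoxycarbonyl group on C4; in the other it is `CC[C:4]1=[CH:9][CH:1]=[CH:2]C1`, with an ethyl group on C4. Nothing else differs. The ring methylene carbon between C4 and C2 has no bond on the list of changes. The reaction of the methoxycarbonyl member is `COC(=O)[C:4]1=[CH:9][CH:1]=[CH:2]C1.C[N:3]=[CH2:6]>>COC(=O)[C@:4]12C[C@H:2]([CH:1]=[CH:9]1)[CH2:6][N:3]2C`. The partner brings N3 to C4 and C6 to C2, and C2-C6 and C4-N3 are the two new bonds. C1-C9 rises to a double bond, while C9-C4, C2-C1 and C6-N3 each drops to a single bond. The varied group stands directly on C4, an atom that gains a bond in this step, and the other new bond forms at the opposite end of the diene. Both products carry the varied group on C4, now bonded to N3, to C9 and to the ring methylene carbon.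

What does exchanging the ethyl group for the methoxycarbonyl group do to the barrier? Does the bond at the substituted carbon stand differently at the transition state, and what happens at the opposite end of the diene? Where does each reaction end?

Throughout, barriers are counted from the separated molecules; unless something else is named they are given in electronic energy, in the gas phase, at ωB97M-V/def2-TZVP//B3LYP-D3(BJ)/def2-SVP. Each member's transition state is the exo one; the endo paths are not compared here. In the calculation, from the ethyl member to the methoxycarbonyl member the barrier in electronic energy above the separated molecules at ωB97M-V/def2-TZVP//B3LYP-D3(BJ)/def2-SVP in the gas phase goes up by 1.2 kcal/mol, from 25.4 kcal/mol to 26.6 kcal/mol.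

Each member's transition state can now be taken bond by bond, beginning at the carbon that bears the varied group. C4-N3 at the transition state of the ethyl member, 2.28 Å, is shorter than that bond at the transition state of the methoxycarbonyl member, 2.33 Å. At the opposite end of the diene, C6 of the partner meets C2: C2-C6 at the transition state of the ethyl member, 2.00 Å, is longer than that bond at the transition state of the methoxycarbonyl member, 1.92 Å.

Which of the two new bonds has come further in each member? For this question, bond orders are Wiberg bond orders in the IAO basis, at B3LYP-D3(BJ)/def2-SVP. At the transition state of the ethyl member, C2-C6 is further along than C4-N3, and C2-C6 is further along than C4-N3 at the transition state of the methoxycarbonyl member. How evenly do the two new bonds change? The synchronicity at the transition state of the methoxycarbonyl member, 0.73, is smaller than that at the transition state of the ethyl member, 0.80. How far have they come overall? The mean share of their change in bond order that the two forming bonds have made at the transition state of the ethyl member, 43%, and that at the transition state of the methoxycarbonyl member, 45%, are about the same. On the path from the reactants to the products, the transition state is central in both members.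

Where does each step end? The reaction energy in electronic energy between the separate, relaxed molecules of the two sides at ωB97M-V/def2-TZVP//B3LYP-D3(BJ)/def2-SVP in the gas phase for the methoxycarbonyl member, -16.4 kcal/mol, is higher than that for the ethyl member, -20.9 kcal/mol. A second look at the barriers comes from the calculation that supplied the geometries: the barrier in electronic energy above the separated molecules at B3LYP-D3(BJ)/def2-SVP in the gas phase for the ethyl member, 20.3 kcal/mol, and that for the methoxycarbonyl member, 21.0 kcal/mol, are about the same.

Does the barrier go along with the C2-C6 distance at the transition state in this pair?

In this pair the lower barrier in electronic energy above the separated molecules at ωB97M-V/def2-TZVP//B3LYP-D3(BJ)/def2-SVP in the gas phase goes with the longer C2-C6 distance at the transition state.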